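We begin at the groups flanking each moving bond, first in `[c:1]1(c(=O)c2c(cc(cc2Br)Br)[o:8][c:2]1-[c:6]1[cH:5]ccc2ccc[cH:4][c:9]21)[OH:3]`, case A, where a six-membered ring containing O8 meets a naphthalene at C2-C6. Next to the axis of case A, O8 is bare, C1 bears a hydroxy group, C5 bears a hydrogen and C9 belongs to a fused ring. The structures and energies were taken from OrbMol v2, a neural network potential. Beside it on the board we put `c1([c:15]([c:11]([cH:14]cc1)-[c:17]1[c:10](-[c:16]2ccccc2)oc2[c:13]1cccc2OC)O)OC`, case B, where a benzofuran meets a methoxy-bearing phenol ring at C17-C11. Next to the axis of case B, C13 belongs to a fused ring, C10 bears an aryl ring, C14 bears a hydrogen and C15 bears a hydroxy group. Both drawings set one hydrogen and one hydroxy group among the four flanking atoms. The step, each time, is the passage of two linked aromatic rings through one plane. At the axis, though, the hydroxy group and the hydrogen sit on opposite rings in case A and on one ring in case B, and the bare oxygen of case A has no counterpart in case B. The molecules differ in more than the groups beside the axis. Case A carries two bromine atoms on its outer benzene ring, and case B carries two methoxy groups, all of them away from the moving bond.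

Now we spin case A. In the flat form of case A C1 lines up with C5, and O8 with C9. The twist of one ring against the other of case A goes from about 55° at the outset to 0° at the top and to about 55° at the finish. Before reading the contacts, we mark the atoms on the board: H5 rides on C5, H4 sits on the ring carbon beside C9, and O3 is the hydroxy oxygen on C1. On the edge where C1 of case A faces C5, the closest contact at the top is O3···H5 at 1.98 Å. Where O8 of case A passes C9, O8···H4 closes to 2.04 Å at the top. What does the bond itself do? At the outset C2-C6 of case A is 1.47 Å, at the top 1.48 Å, at the finish 1.47 Å.

Next we spin case B, marking H14 on C14 and noting that C16 opens the phenyl ring on C10. In the flat form of case B C10 lines up with C14, and C13 with C15. The angle between the two ring planes of case B moves from about 60° through 0° at the top to about 60°. On the edge where C10 of case B faces C14, the closest contact at the top is C16···H14 at 2.19 Å. C10-C16 of case B turns as well on the way. Each molecule has a single located saddle point here, and more may exist. We turn to the energies. The scale is gas-phase electronic energy, from the first minimum. The two profiles give a 5.8 kcal/mol barrier for case A and a 12.9 kcal/mol barrier for case B. One starting conformer of each molecule was followed. End minus start of case A comes to 0.0 kcal/mol, and the two count as level. The potential was fitted to ωB97M-V in def2-TZVPD. The end minus the start of case B comes to 0.2 kcal/mol, and the two count as level. Case A passes over a barrier 7.1 kcal/mol lower than that of case B.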